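What could the forecaster see before any calculation? It saw the structures, the bonds that change, the level and the medium, and it saw no number at all. The step on the page is `CS/[CH:4]=[CH:3]/[CH:7]=[CH2:6].Fc1cccc([CH:1]=[O:5])c1>>CS[C@@H:4]1[CH:3]=[CH:7][CH2:6][C@H:1](c2cccc(F)c2)[O:5]1`. As drawn, from left to right, this step is a hetero-Diels-Alder reaction of a diene with a heterodienophile. Partner A is `[CH2:6]=[CH:7]/[CH:3]=[CH:4]/SC`, which bears C3, C4, C6 and C7, and partner B is `[O:5]=[CH:1]c1cccc(F)c1`, which bears C1 and O5.

The drawing settles some things. C6-C1 forms and C4-O5 forms, and a ring of six atoms closes with them. C3-C7 rises to a double bond. C6-C7 drops to a single bond, C3-C4 drops to a single bond, and C1-O5 drops to a single bond. The methylthio group stands on C4, and C1 bears the fluorinated benzene ring. The drawing leaves three things open: how long the forming bonds are at the top of the path, where that point lies along the path, and how high it stands.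

The forecaster reasoned that the methylthio group would push electron density into the diene. That push should place the largest orbital coefficient at the remote terminus, C6. The forecaster judged C1 to be the electrophilic end of the carbonyl group. The fluorine on the ring should draw a little further density from C1. The main contact should then be C6 reaching for C1, so C6-C1 should be short at the transition state, and C4-O5 should stay long. With one bond short and the other long, the forecaster concluded that the transition state would lie near the middle of the path. The forecaster thought that a simple aromatic aldehyde should make a sluggish partner, and that the sulfur group should help considerably. It guessed its barrier from those two points.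

Take the new carbon-carbon bond. The optimised saddle point has C6-C1 measuring 1.93 Å at the transition state. The forecast of 2.02 Å for C6-C1 turned out 0.09 Å too long, which counts as a hit. For the carbon-oxygen bond, the same structure has C4-O5 measuring 2.15 Å. The forecast of 2.50 Å for C4-O5 turned out 0.35 Å too long. Lengths need a reference, and the closed ring supplies one: it has C6-C1 measuring 1.54 Å at the product end of the path and C4-O5 measuring 1.41 Å.

The charges are IAO charges and the bond orders are of Wiberg's kind, in the IAO basis, at B3LYP-D3(BJ)/def2-SVP. What do the forming bonds carry at the saddle point? They show a bond order of 0.53 for C6-C1 at the transition state and a bond order of 0.28 for C4-O5. How far along the way is that? C6-C1 has covered 54% of the way to its product bond order, and C4-O5 has covered 29% of the way to its product bond order. On average the two forming bonds stand at 41% of their change in bond order, with a synchronicity of 0.69 at the transition state. The blind forecast that the transition state would be central holds: the saddle point is central.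

Does anything lie between the two ends of the path? The path has a single stage. The motion across the saddle point is a single imaginary frequency of 547i cm-1. C6-C1 makes up 82% of the stretching of the two forming bonds in the imaginary mode, and C4-O5 makes up 18% of the stretching of the two forming bonds in the imaginary mode. Along the path C4-O5 lags behind C6-C1.

What of the bonds that only shift? In the diene frame the saddle point has a bond order of 1.48 for C7-C3 at the transition state, a bond order of 1.33 for C6-C7 and a bond order of 1.39 for C3-C4. The carbonyl group stands at a bond order of 1.38 for C1-O5.

Does charge pass between the partners? Partner A has given up 0.30 e of charge at the transition state, and partner B has taken up 0.30 e of charge at the transition state. Which frontier pair stands closer? The gap from the HOMO of partner A to the LUMO of partner B at B3LYP-D3(BJ)/def2-SVP, 3.5 eV, is smaller than the gap from the HOMO of partner B to the LUMO of partner A at B3LYP-D3(BJ)/def2-SVP, 6.3 eV.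

That leaves the height. Energies are given in electronic energy at ωB97X-D/def2-TZVP//B3LYP-D3(BJ)/def2-SVP in the gas phase and a barrier is counted from the separated molecules, unless something else is named. The step as a whole carries a -22.1 kcal/mol reaction energy in electronic energy between the separate, relaxed molecules of the two sides at ωB97X-D/def2-TZVP//B3LYP-D3(BJ)/def2-SVP in the gas phase. What does the climb cost the partners, and what repays it? The 26.2 kcal/mol of electronic energy to distort partner A, the 16.6 kcal/mol of electronic energy to distort partner B and the electronic interaction energy of -27.7 kcal/mol between them add up to the barrier of 15.1 kcal/mol in electronic energy above the separated molecules at B3LYP-D3(BJ)/def2-SVP in the gas phase. How firm is the height against the choice of method? One set of structures, the saddle point and the minima on both sides as optimised at B3LYP-D3(BJ)/def2-SVP, gives a barrier in electronic energy above the separated molecules in the gas phase of 15.1 kcal/mol at B3LYP-D3(BJ)/def2-SVP, 25.1 kcal/mol at B3LYP/6-31G(d), 14.9 kcal/mol at B3LYP-D3(BJ)/6-31G(d), 17.4 kcal/mol at M06-2X/6-31G(d) and 21.3 kcal/mol at ωB97X-D/def2-TZVP. The blind forecast of 23.0 kcal/mol for the barrier in electronic energy above the separated molecules at ωB97X-D/def2-TZVP//B3LYP-D3(BJ)/def2-SVP in the gas phase turned out 1.7 kcal/mol too high, which counts as a hit.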